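`COC(=O)O[C:3]1=[C:6](C(F)(F)F)[CH2:8][S:1](=O)(=O)[CH2:9]1`

Look at what hangs on the ring. The ring has five members. S1 carries two oxygens and sits between the methylene carbons C8 and C9. The remaining two ring atoms, C3 and C6, share the double bond. C3 carries the oxygen of the carbonate group and sits next to C9, while C6 carries the trifluoromethyl group and sits next to C8. The step as drawn is `COC(=O)O[C:3]1=[C:6](C(F)(F)F)[CH2:8][S:1](=O)(=O)[CH2:9]1>>COC(=O)O[C:3]([C:6](C(F)(F)F)=[CH2:8])=[CH2:9].O=[S:1]=O`. The step drawn here, read from left to right, is a cheletropic loss of sulfur dioxide from a 3-sulfolene to a diene. Reading across the arrow, C8-S1 and C9-S1 break, C8-C6 and C3-C9 each rise to a double bond, and C6-C3 drops to a single bond. The sulfur leaves with both its oxygens.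

From the structures alone, one would have to guess how the ring comes apart. The forecaster reasoned that a loss of this kind should pass through a single transition state with no intermediate, so one stage was expected. The forecaster argued that the oxygen on C3 should feed electron density into the opening ring, and that this should help cleavage at C9. It judged that the trifluoromethyl group on C6 would disfavour early loosening at C8. C9-S1 should therefore change before C8-S1. The forecaster assumed that the energy difference between the two ends would be small, so the transition state should be central. It reasoned that the push and pull of the two groups should lower the barrier somewhat by helping the ring open unevenly.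

Now the calculation. What follows is electronic energy at B3LYP-D3(BJ)/def2-SVP in the gas phase wherever nothing else is named, with each barrier counted from the minimum at the reactant end of the path. The bond orders are of Wiberg's kind, in the IAO basis and the charges are IAO charges. Keep an eye on C8 and C9, the two carbons held by S1: at 2% of the stretch of the path in which the bonds change the electronic energy at B3LYP-D3(BJ)/def2-SVP in the gas phase is 5.7 kcal/mol above the minimum at the reactant end of the path, with C8-S1 at 1.88 Å (bond order 0.70), C9-S1 at 1.88 Å (0.69).

Where does the transition state lie? The transition state lies at 51% of the stretch of the path in which the bonds change. The blind forecast that the transition state would be central holds: judged by how far the bond changes have come, the transition state is central.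

How high is that pass? The climb comes out as a barrier of 19.6 kcal/mol in electronic energy above the minimum at the reactant end of the path at B3LYP-D3(BJ)/def2-SVP in the gas phase. Beside it comes a barrier of 33.5 kcal/mol in electronic energy above the minimum at the reactant end of the path at ωB97M-V/def2-TZVP//B3LYP-D3(BJ)/def2-SVP in the gas phase. The blind forecast of 32.0 kcal/mol for the barrier in electronic energy above the minimum at the reactant end of the path at B3LYP-D3(BJ)/def2-SVP in the gas phase came out 12.4 kcal/mol too high. As for the shape of the path, the blind forecast that the path would run in one stage holds: the path has a single stage.

In what sequence do C8-S1 and C9-S1 change? The forecast that C9-S1 would change before C8-S1 along the path has the numbers leaning against it: they put C8-S1 ahead, though not by enough on every measure for a firm call. C8-S1 is half changed at 45% of the stretch of the path in which the bonds change, and C9-S1 is half changed at 51% of that stretch.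

Back to S1 and its neighbours C8 and C9: at 51% of the stretch of the path in which the bonds change the electronic energy at B3LYP-D3(BJ)/def2-SVP in the gas phase is 19.6 kcal/mol above the minimum at the reactant end of the path, with C8-S1 at 2.40 Å (bond order 0.30), C9-S1 at 2.22 Å (0.40). The point at 51% of that stretch is not the path's end: its energy stands 21.7 kcal/mol above the minimum at the product end of the path. For the step as a whole, the calculation gives a -2.1 kcal/mol reaction energy in electronic energy between the minima at the two ends of the path at B3LYP-D3(BJ)/def2-SVP in the gas phase. A basis as small as def2-SVP describes oxidised sulfur poorly. B3LYP-D3(BJ)/def2-SVP puts this step's reaction energy too low: on the same geometries ωB97M-V/def2-TZVP gives +11.9 kcal/mol. In electronic energy the step is therefore uphill, not downhill.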